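`C[C:8](C)=[C:6]=O.C[C:3]#[CH:4]>>C[C:8]1(C)[C:6](=O)[CH:4]=[C:3]1C`

`C[C:8](C)=[C:6]=O.Cl[C:3]#[CH:4]>>C[C:8]1(C)[C:6](=O)[CH:4]=[C:3]1Cl`

The two reactions drawn here belong to one class: read from left to right, each is a [2+2] cycloaddition of a ketene with an alkyne to a cyclobutenone.

Same in the methyl member and the chloro member: the ketene is dimethylketene, with two methyl groups on C8, a double bond between C8 and C6, and an oxygen double-bonded to C6. The alkyne in each is terminal: C4 carries a hydrogen, C3 carries the substituent. In the methyl member the alkyne is propyne; in the chloro member it is chloroethyne. Two bonds form, C8-C3 and C6-C4. Nothing is drawn as breaking outright: C8-C6 drops to a single bond, and C4-C3 drops from a triple to a double bond. The one group that changes is the substituent on C3: methyl in one member, chlorine in the other. It sits directly on a reacting atom, one that gains a bond to C8. Each product is a four-membered ring ketone. There C6 holds the carbonyl oxygen, C8 holds both methyl groups, and the ring double bond runs between C3 and C4, with the varied group on C3.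

The kind of energy and the level stay the same throughout: electronic energy, at B3LYP-D3(BJ)/def2-SVP; at 1.0 kcal/mol or less a gap counts as too close to call; a barrier means, for both members, the height above the separated molecules; both media use one set of geometries, optimised in the gas phase.

In the gas phase one finds a barrier of 19.8 kcal/mol for the methyl member and of 21.0 kcal/mol for the chloro member; the methyl member's is the lower by 1.2 kcal/mol.

The barriers in a conductor-like polarizable continuum model of toluene are 18.4 kcal/mol for the methyl member and 20.0 kcal/mol for the chloro member: the two lie 1.6 kcal/mol apart, and the methyl member has the lower barrier.

With the change of medium the methyl member's barrier moves by -1.4 kcal/mol and the chloro member's by -1.0 kcal/mol; the gap, the chloro member's barrier less the methyl member's, goes from +1.2 kcal/mol to +1.6 kcal/mol: a move of 0.4 kcal/mol.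

For the 60 pairs counted in this class, which 53 reactions make up, a gap moves by 0.3 kcal/mol in the median where a barrier moves by 0.9 kcal/mol (sizes alone), and by 0.8 kcal/mol or less in eight pairs of ten; where the gap is called in the gas phase, in 50 pairs, the order holds in the conductor-like model of toluene in 49, turns in none and is too close to call in 1; this pair is one of those counted.

For a further pair of this class, carry the gap over from the gas phase to the conductor-like model of toluene unchanged and allow 0.8 kcal/mol, which covers eight cases of ten; a barrier by itself moves by 0.9 kcal/mol in the median, at least twice as far as a gap (0.3 kcal/mol); none of these numbers says how accurate the continuum model is.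

This pair's own move of the gap, 0.4 kcal/mol, lies within the 0.8 kcal/mol that covers eight cases of ten; and the order stands: the lower barrier is the methyl member's in the gas phase and in the conductor-like model of toluene.

How often such an estimate holds was counted on some computed cases of the class; for further cases it may hold less often.

Outside that comparison, on the same geometries, the more reliable ωB97M-V/def2-TZVP gives gas-phase barriers of 27.1 kcal/mol for the methyl member and 29.7 kcal/mol for the chloro member.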